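In `Cl[C:9]1=[CH:8][CH:3]=[CH:7]CC1.O=C(C(F)(F)F)[CH:2]=[CH2:5]>>O=C(C(F)(F)F)[C@@H:2]1[C@H:7]2CC[C@:9](Cl)([CH:8]=[CH:3]2)[CH2:5]1` two bonds have to be made, C9-C5 and C7-C2. The drawn double bonds of both molecules are rearranged with them: C9-C8 drops to a single bond, C3-C7 drops to a single bond, and C5-C2 drops to a single bond, while C8-C3 rises to a double bond. The chlorine stays on C9, the trifluoroacetyl group stays on C2, and C5 and C2 end up as a two-carbon bridge between C9 and C7. The step drawn here, read from left to right, is a Diels-Alder reaction.

What does the saddle point between the two sides look like? In it the reacting atoms C9, C8, C3, C7, C2 and C5 form a ring of six atoms. The transition state is endo, with the trifluoroacetyl group as the reference group, and s-cis: the oxygen of the carbonyl group on C2 lies on the same side of its bond to C2 as the double bond C5-C2. This geometry and those of the minima on both sides were optimised at B3LYP-D3(BJ)/def2-SVP. Every other level here is a single point on those geometries.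

How high is the barrier to this saddle point, and how far does the number differ from level to level? Two further levels are at hand, B3LYP-D3(BJ)/def2-TZVP and ωB97M-V/def2-TZVP. Here the level is B3LYP-D3(BJ)/def2-SVP in the gas phase, energies are told in electronic energy and a barrier is measured from the separated molecules, save where something else is named.

The first comparison keeps the functional and changes the basis set. Set against B3LYP-D3(BJ)/def2-SVP, B3LYP-D3(BJ)/def2-TZVP//B3LYP-D3(BJ)/def2-SVP raises the barrier, counted from the separated molecules, by 5.0 kcal/mol; both barriers are in electronic energy in the gas phase.

The second comparison changes the functional as well, on that same basis set. Set against B3LYP-D3(BJ)/def2-SVP, ωB97M-V/def2-TZVP//B3LYP-D3(BJ)/def2-SVP raises the barrier, counted from the separated molecules, by 7.8 kcal/mol; both barriers are in electronic energy in the gas phase.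

What are the barriers themselves, taken in the same order of levels? On the geometries optimised at B3LYP-D3(BJ)/def2-SVP, the saddle point's and those of the minima on both sides, the barrier in electronic energy above the separated molecules in the gas phase comes to 5.5 kcal/mol at B3LYP-D3(BJ)/def2-SVP, 10.5 kcal/mol at B3LYP-D3(BJ)/def2-TZVP and 13.3 kcal/mol at ωB97M-V/def2-TZVP.

Now the reaction energies, which compare the two sides of the drawn step with each molecule relaxed on its own. The calculation gives a reaction energy of -37.3 kcal/mol between the separate, relaxed molecules of the two sides, in electronic energy at B3LYP-D3(BJ)/def2-SVP in the gas phase. With the basis set changed, the value is a reaction energy of -28.8 kcal/mol between the separate, relaxed molecules of the two sides, in electronic energy at B3LYP-D3(BJ)/def2-TZVP//B3LYP-D3(BJ)/def2-SVP in the gas phase. The last of the three levels brings a reaction energy of -39.5 kcal/mol between the separate, relaxed molecules of the two sides, in electronic energy at ωB97M-V/def2-TZVP//B3LYP-D3(BJ)/def2-SVP in the gas phase.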